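Look at the reaction as drawn: `COC(=O)[c:2]1[n:11][cH:4][cH:8][n:6][n:10]1.C[Se][CH:9]=[CH2:3]>>COC(=O)[C@:2]12[N:11]=[CH:4][C@H:8]([N:6]=[N:10]1)[CH2:3][C@H:9]2[Se]C`. What sits on the reacting atoms? Take the molecule on the left, a six-membered ring with three nitrogens, N6, N10 and N11, and three carbons, C2, C4 and C8. C2 carries the methyl ester group, and its ring neighbours are N10 and N11, so this carbon stands between two nitrogens. C8 carries a hydrogen; its ring neighbours are N6 and C4, and C4 carries a hydrogen as well. And the other molecule? It has two carbons joined by a double bond. C9 bears one hydrogen and the methylseleno group, with the selenium bonded directly to it, while C3 is a methylene end. One reacting carbon of the ring therefore bears the ester group, and one reacting carbon of the alkene bears the selenium group.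

The step drawn here, read from left to right, is a Diels-Alder reaction of an azine with an alkene.

Which bonds change, then? Two bonds form, C2-C9 and C8-C3. The ester-bearing carbon of the ring meets the selenium-bearing carbon of the alkene, and C8, with its hydrogen, meets the methylene end. No bond breaks outright; what changes is the bonding inside the ring and inside the alkene. C9-C3 drops to a single bond. Now walk around the ring from C2. C2-N10 drops to a single bond, and so does C2-N11. N6-C8 and C4-C8 drop to single bonds as well. N10-N6 rises to a double bond, and N11-C4 rises to a double bond.

What do you have on the right? C2 and C8 are now bridgeheads, joined by three bridges of two atoms each: N10 and N6 with their double bond, N11 and C4 with theirs, and C9 and C3 with a single bond between them. C2 keeps its ester group and has N10, N11 and C9 as neighbours. C8 keeps its hydrogen and has N6, C4 and C3 as neighbours. C9 keeps the methylseleno group. Does anything leave? Nothing does: every atom of both molecules stands in the product.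

At B3LYP-D3(BJ)/def2-SVP in the gas phase: electronic energies, counted from the complex of the two partners; a bond's progress is the share made of its change in Wiberg bond order between the path's two ends. 22.2 kcal/mol is the barrier, -7.9 kcal/mol the reaction energy. At the saddle point C2-C9 measures 2.32 Å (bond order 0.29) and C8-C3 measures 2.01 Å (bond order 0.48). The 422 steps of its class, computed alike, have a median of 42% for how far the two forming bonds have come at the saddle point, and eight of ten lie between 39% and 45%; here it is 41% on the mean: this step lies inside that span. Halved at the median of their reaction energies, -5.7 kcal/mol, these steps show a median of 41% at the saddle points of the more downhill half and of 44% in the other half: in this class the bonds have come less far at the saddle points of the more downhill steps; this step is of the more downhill half. Three classes, computed alike and ordered by their median reaction energies, each with that median and, behind it, the median of how far the bonds have come at its saddle points: 63 steps of the kind a 1,3-dipolar cycloaddition of a nitrile imine to a nitrile: -79.2 kcal/mol, 17%; 53 steps of the kind a [2+2] cycloaddition of a ketene with an alkene to a cyclobutanone: -28.4 kcal/mol, 41%; this step's own class, 422 steps: -5.7 kcal/mol, 42%. On a next step of this step's class allow for 3 points to either side of the class's median: eight of ten or more of its steps lie within that; less far the more downhill that next step is. On the same geometries the more reliable ωB97M-V/def2-TZVP gives this step a reaction energy of -14.3 kcal/mol. At ωB97M-V/def2-TZVP the median reaction energy for this step's class would be about -12 kcal/mol in place of -5.7 kcal/mol.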